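`CC(=O)[N:8]=[S@:1](c1ccc(Cl)cc1)[CH2:3][C:6](C)=[CH2:5]`

The forecaster thought first of the sulfur atom S1 and of the three groups around it. S1 carries the para-chlorophenyl group, the allylic carbon C3 and a double bond to N8, and N8 bears an acetyl group. C3 is joined to C6, which bears a methyl group and a double bond to the terminal carbon C5. The step as drawn is `CC(=O)[N:8]=[S@:1](c1ccc(Cl)cc1)[CH2:3][C:6](C)=[CH2:5]>>CC(=O)[N:8]([CH2:5][C:6](C)=[CH2:3])[S:1]c1ccc(Cl)cc1`. As drawn, from left to right, this step is a [2,3] rearrangement of an allyl sulfilimine to an N-allyl sulfenamide. Comparing the two sides, C3-S1 breaks and C5-N8 forms. C5-C6 and S1-N8 drop to single bonds and C6-C3 rises to a double bond. The aryl group stays on S1 and the acetyl group stays on N8.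

The forecaster reasoned that the acetyl group would tie up the nitrogen lone pair and lower the nucleophilicity of N8, and it thought this would raise the barrier somewhat. It also expected the same group to stabilise the amide nitrogen of the product. The para-chlorophenyl group was thought to stabilise the developing sulfenyl character at S1. In the forecaster's view, a weak sulfur-nitrogen double bond would be traded for a strong carbon-nitrogen bond. The product should therefore lie well below the reactant. The forecaster concluded that a strongly exergonic rearrangement should pass through an early transition state, on the reactant side of the path. The C3-S1 bond should be stretched noticeably there, but it should not yet be severed. The forecaster argued that carbon-sulfur bonds are long and soft and that the breaking distance should reflect this. The forming C5-N8 contact should still be long at that point. The forecaster reasoned that sulfilimine rearrangements run near ambient temperature and that the barrier should match such conditions.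

With these expectations set down, the calculation can be taken item by item. What follows is free energy (harmonic, 1 atm) at ωB97X-D/def2-TZVP on geometries from B3LYP-D3(BJ)/def2-SVP in the gas phase, with each barrier counted from the reactant at its lowest located minimum, wherever nothing else is named. The climb from the reactant to the saddle point comes out as a 22.4 kcal/mol barrier above the reactant at its lowest located minimum, in free energy (harmonic, 1 atm) at ωB97X-D/def2-TZVP//B3LYP-D3(BJ)/def2-SVP in the gas phase. The blind forecast of 21.0 kcal/mol for the barrier in free energy (harmonic, 1 atm) above the reactant at its lowest located minimum at ωB97X-D/def2-TZVP//B3LYP-D3(BJ)/def2-SVP in the gas phase turned out 1.4 kcal/mol too low, which counts as a hit. The balance between the two ends of the step is a reaction energy that comes to -23.5 kcal/mol between the reactant and the product, each at its lowest located minimum, in free energy (harmonic, 1 atm) at ωB97X-D/def2-TZVP//B3LYP-D3(BJ)/def2-SVP in the gas phase.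

The geometry comes next, beginning with the bond that breaks. The optimised reactant has C3-S1 at 1.90 Å at the reactant end of the path. The saddle point has C3-S1 at 2.54 Å at the transition state, and the forecast of 2.35 Å for C3-S1 turned out 0.19 Å too short. The bond that forms is treated the same way. On the product side the optimised structure has C5-N8 at 1.46 Å at the product end of the path. In the saddle point itself the calculation locates C5-N8 at 2.32 Å at the transition state. The forecast of 2.15 Å for C5-N8 turned out 0.17 Å too short.

Bond orders are Wiberg bond orders in the IAO basis and charges are IAO charges, at B3LYP-D3(BJ)/def2-SVP. How far has each bond come at the saddle point? The bonds that form and break carry a bond order of 0.29 for C5-N8 at the transition state and a bond order of 0.29 for C3-S1. The three-carbon chain carries a bond order of 1.47 for C6-C3 and a bond order of 1.45 for C5-C6. The charges on the two heteroatoms offer a further view. The reactant has S1 with a charge of 0.86 e at the reactant end of the path and N8 with a charge of -0.68 e. The saddle point has S1 with a charge of 0.55 e at the transition state and N8 with a charge of -0.57 e. In terms of progress, C5-N8 stands at 28% of its change in bond order, and C3-S1 stands at 65% of its change in bond order. Along the path C3-S1 changes before C5-N8. The path has a single stage, with a synchronicity of 0.60 at the transition state. The two forming and breaking bonds have made 46% of their change in bond order on average at the transition state. On the place of the saddle point along the path, the blind forecast that the transition state would be early does not hold: the saddle point is central.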